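The bonds to make and break in `CC(=O)[N:8]=[S@:7](C(F)F)[CH2:4][C:2](C)=[CH2:3]>>CC(=O)[N:8]([CH2:3][C:2](C)=[CH2:4])[S:7]C(F)F` are C3-N8, which forms, and C4-S7, which breaks. As drawn, from left to right, this step is a [2,3] rearrangement of an allyl sulfilimine to an N-allyl sulfenamide. In the reactant, the sulfur S7 is a stereocentre as drawn, with three groups on it: the difluoromethyl group, the nitrogen N8 and the methylene carbon C4. The sulfur-nitrogen bond is drawn double, and N8 also bears an acetyl group. C4 is bonded to C2, which carries a methyl group and is drawn double to the terminal methylene C3. Reading along the chain N8, S7, C4, C2, C3, the new bond joins its two ends. Within the allyl unit, C2-C4 rises to a double bond and C3-C2 drops to a single bond. The product is a sulfenamide: N8 now bears three groups, namely acetyl, S7 and the methylene C3, and the sulfur-nitrogen bond is drawn single. S7 has two neighbours, N8 and the difluoromethyl carbon, with no stereo mark, and C4 is the new terminal methylene. Geometries from B3LYP-D3(BJ)/def2-SVP; on them electronic energies in the gas phase, barriers from the reactant at its lowest located minimum. This step's barrier reads 12.8 kcal/mol at B3LYP-D3(BJ)/def2-SVP and 17.1 kcal/mol at B3LYP-D3(BJ)/def2-TZVP, a move by +4.3 kcal/mol. Computed alike, 70 steps of its class show a median move of +3.6 kcal/mol; the middle eight tenths reach from +2.7 kcal/mol to +4.5 kcal/mol: this step lies inside that span. Take the barrier at B3LYP-D3(BJ)/def2-SVP of a next step computed alike and add the median of its class; the barrier at B3LYP-D3(BJ)/def2-TZVP should lie within 0.9 kcal/mol of that: among the steps counted the allowance covered eight of ten or more. Taken as it is, this step's barrier at B3LYP-D3(BJ)/def2-SVP misses the one at B3LYP-D3(BJ)/def2-TZVP by 4.3 kcal/mol; with the median added the sum reads 16.4 kcal/mol and misses by 0.7 kcal/mol: within the allowance. The 70 steps counted include this step.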